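Take `C/[N+:6]([CH2-:8])=[CH:7]/C.COC(=O)OC[C:3]#[CH:4]>>COC(=O)OC[C:3]1=[CH:4][C@H:7](C)[N:6](C)[CH2:8]1`: the bonds to make are C7-C4 and C8-C3, and no bond has to break outright. Read the left side with a pencil. The azomethine ylide `[CH2-:8]/[N+:6](C)=[CH:7]\C` has a positive formal charge on N6 and a negative formal charge on C8. N6 also holds a methyl group, C7 holds a methyl group and a hydrogen, and C8 is a methylene end. The partner `[CH:4]#[C:3]COC(=O)OC` is a terminal alkyne, with a hydrogen on C4 and a side arm on C3. The pairing is fixed by the drawing: the methylene end C8 joins the substituted carbon C3, and C7 joins the terminal carbon C4. C7-N6 is drawn as a double bond and drops to a single bond in the product. C4-C3 is drawn as a triple bond in the alkyne and as a double bond in the product `COC(=O)OC[C:3]1=[CH:4][C@H:7](C)[N:6](C)[CH2:8]1`. N6, C7, C4, C3 and C8 end up in one ring of five atoms, the formal charges are gone, and N6 is a plain tertiary amine nitrogen. The transition state has the same ring of five reacting atoms in all four cases.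

The ylide is identical in all four cases, and everything that varies sits on the alkyne. C3 always carries a methylene carbon, and the varied group hangs on that methylene, one carbon removed from C3. In the methoxycarbonyloxy member, the alkyne `C#CCOC(=O)OC` has an oxygen on the methylene, joined to a carbonyl carbon that bears a second, methoxy oxygen. In the propyl member, `C#CCCCC`, the methylene simply continues as a straight saturated chain of three further carbons. In the 3-furyl member, `C#CCc1ccoc1`, the methylene is joined to a ring of four carbons and one oxygen, through a ring carbon that is not next to that oxygen. In the ethoxy member, `C#CCOCC`, an oxygen sits on the methylene, with a two-carbon chain behind it. Sorted by the atom attached to the methylene, the methoxycarbonyloxy and ethoxy members put an oxygen there, and the propyl and 3-furyl members put a carbon there.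

Three things are open for anyone choosing among these alkynes. How high is the climb to the transition state in each case? How far have C7-C4 and C8-C3 come at that point? And which other quantity goes along with the height of the climb?

Now the energies. Unless the sentence names something else, read every energy as electronic energy at ωB97M-V/def2-TZVP on geometries from B3LYP-D3(BJ)/def2-SVP in the gas phase and every barrier as measured from the separated molecules. The lowest barrier in electronic energy above the separated molecules at ωB97M-V/def2-TZVP//B3LYP-D3(BJ)/def2-SVP in the gas phase in the series is -1.9 kcal/mol, for the methoxycarbonyloxy member. Next comes a barrier of -0.1 kcal/mol in electronic energy above the separated molecules at ωB97M-V/def2-TZVP//B3LYP-D3(BJ)/def2-SVP in the gas phase for the ethoxy member. Then comes a barrier of 0.9 kcal/mol in electronic energy above the separated molecules at ωB97M-V/def2-TZVP//B3LYP-D3(BJ)/def2-SVP in the gas phase for the 3-furyl member. The highest barrier in electronic energy above the separated molecules at ωB97M-V/def2-TZVP//B3LYP-D3(BJ)/def2-SVP in the gas phase in the series is 2.9 kcal/mol, for the propyl member.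

What do the two new bonds look like at that point on the path? Here, by bond order is meant the Wiberg bond order in the IAO basis, at B3LYP-D3(BJ)/def2-SVP. The transition state is early in all four members. C7-C4 has made 20% of its change in bond order at the transition state of the methoxycarbonyloxy member, and C8-C3 has made 18% of its change in bond order. At the transition state of the ethoxy member, C7-C4 and C8-C3 are about equally far along. C8-C3 and C7-C4 are about equally far along at the transition state of the 3-furyl member. At the transition state of the propyl member, C8-C3 and C7-C4 are about equally far along.

The varied group stands one carbon from C3. The next thing to read is the pair of distances, taking the two oxygen cases and then the two carbon cases. C8-C3 at the transition state of the methoxycarbonyloxy member, 2.56 Å, is longer than C7-C4, 2.47 Å, and C8-C3 at the transition state of the ethoxy member, 2.53 Å, is longer than C7-C4, 2.47 Å. C7-C4 at the transition state of the 3-furyl member, 2.49 Å, and C8-C3, 2.48 Å, are about the same, and C7-C4 at the transition state of the propyl member, 2.48 Å, and C8-C3, 2.48 Å, are about the same. Does the C8-C3 distance at the transition state go along with the barrier here?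

Among the four members, in every pair that differs in both, the lower barrier in electronic energy above the separated molecules at ωB97M-V/def2-TZVP//B3LYP-D3(BJ)/def2-SVP in the gas phase goes with the longer C8-C3 distance at the transition state; in two further pairs the barrier differs though that distance does not.

Now the reaction energy, from the separate ylide and alkyne to the finished ring. In rising order of the reaction energy in electronic energy between the separate, relaxed molecules of the two sides at ωB97M-V/def2-TZVP//B3LYP-D3(BJ)/def2-SVP in the gas phase: the methoxycarbonyloxy member, -88.0 kcal/mol; the 3-furyl member, -86.5 kcal/mol, and the ethoxy member, -86.4 kcal/mol, about the same; the propyl member, -84.6 kcal/mol. Does the reaction energy go along with the barrier here?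

Among the four members, in every pair that differs in both, the lower barrier in electronic energy above the separated molecules at ωB97M-V/def2-TZVP//B3LYP-D3(BJ)/def2-SVP in the gas phase goes with the lower reaction energy between the separate, relaxed molecules of the two sides.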